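We begin with the ring of five atoms in which the bonds change, and we put the reaction on the board with its labels: `Cl[C:2]#[N+:5][O-:1].CO[C:7]1=[CH:8]CCCC1>>CO[C@:7]12CCCC[C@H:8]1[O:1][N:5]=[C:2]2Cl`. As drawn, from left to right, this step is a 1,3-dipolar cycloaddition of a nitrile oxide to an alkene. Let us walk round that ring: C2, N5, O1, C8, C7, and back to C2. C2 carries the chlorine, N5 carries the formal positive charge and O1 the formal negative charge. On the other partner, C7 carries the methoxy group, and C8 is its neighbour across the double bond, with one hydrogen. Two bonds must form: C2-C7 forms, and O1-C8 forms. C7-C8 drops to a single bond, and C2-N5 drops from a triple to a double bond. In the product, C2 still carries the chlorine and C7 the methoxy group.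

How high is the barrier of this step? We have one saddle point, and yet we can quote several numbers for it, all correct. Which kind of energy are we quoting, and from where are we counting it?

We settle a convention before any energy goes on the board: unless something else is named, an energy here is an electronic energy at ωB97M-V/def2-TZVP on geometries from B3LYP-D3(BJ)/def2-SVP in the gas phase, and a barrier is counted from the separated molecules. On that footing the calculation gives a barrier in electronic energy above the separated molecules at ωB97M-V/def2-TZVP//B3LYP-D3(BJ)/def2-SVP in the gas phase that comes to 12.8 kcal/mol.

Now we walk along the kinds of energy, starting from this bare electronic number. Zero-point energy is the vibrational energy that a molecule retains even in its lowest quantum state. With that term included, we write a barrier in electronic energy with zero-point energy above the separated molecules at ωB97M-V/def2-TZVP//B3LYP-D3(BJ)/def2-SVP in the gas phase that comes to 13.5 kcal/mol. Enthalpy is the next kind, and for it we have a barrier in enthalpy above the separated molecules at ωB97M-V/def2-TZVP//B3LYP-D3(BJ)/def2-SVP in the gas phase that comes to 12.6 kcal/mol. Free energy comes next, and the computed entry is a barrier in free energy (harmonic, 1 atm) above the separated molecules at ωB97M-V/def2-TZVP//B3LYP-D3(BJ)/def2-SVP in the gas phase that comes to 27.5 kcal/mol. We now change the treatment of the low modes, and the entry becomes a barrier in free energy (low modes after Grimme, 1 atm) above the separated molecules at ωB97M-V/def2-TZVP//B3LYP-D3(BJ)/def2-SVP in the gas phase that comes to 26.5 kcal/mol. The standard state is the last thing we vary. With the harmonic modes, that brings us to a barrier in free energy (harmonic, 1 M) above the separated molecules at ωB97M-V/def2-TZVP//B3LYP-D3(BJ)/def2-SVP in the gas phase that comes to 25.6 kcal/mol. With the low modes treated the other way, we arrive at a barrier in free energy (low modes after Grimme, 1 M) above the separated molecules at ωB97M-V/def2-TZVP//B3LYP-D3(BJ)/def2-SVP in the gas phase that comes to 24.6 kcal/mol.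

Every one of these entries starts from the separated molecules. From where else can we count? The two partners form a complex, and that minimum at the reactant end of the path is a starting point of its own. Taking it as our zero, we write a barrier in electronic energy above the complex of the two partners at ωB97M-V/def2-TZVP//B3LYP-D3(BJ)/def2-SVP in the gas phase that comes to 17.7 kcal/mol. Keeping that zero and going to the free energy we ended on, we have a barrier in free energy (low modes after Grimme, 1 M) above the complex of the two partners at ωB97M-V/def2-TZVP//B3LYP-D3(BJ)/def2-SVP in the gas phase that comes to 19.4 kcal/mol. How far apart do the two zeros lie? Counted from the complex of the two partners the barrier in electronic energy at B3LYP-D3(BJ)/def2-SVP in the gas phase is 7.4 kcal/mol higher than counted from the separated molecules. One caution: in a basis of this size each partner borrows the other's basis functions once the two are close, which lowers the complex and the transition state by a few kcal/mol against the separated molecules (basis-set superposition).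

Where does the step lead? The calculation has a reaction energy of -52.2 kcal/mol in electronic energy between the minima at the two ends of the path at ωB97M-V/def2-TZVP//B3LYP-D3(BJ)/def2-SVP in the gas phase. We note a reaction energy of -42.0 kcal/mol in electronic energy between the minima at the two ends of the path at B3LYP-D3(BJ)/def2-SVP in the gas phase.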